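`C/[CH:8]=[CH:6]\[N:1]=[NH+:2]/[CH-:5]C`

Notes to self on this ring closure. The bond to be made is C5-C8: it forms, and nothing on the list breaks outright. Alongside it, three bonds of the chain shift their order. C8-C6 drops to a single bond, C6-N1 rises to a double bond, and N1-N2 drops to a single bond. Full labelled equation for reference: `C/[CH:8]=[CH:6]\[N:1]=[NH+:2]/[CH-:5]C>>C[CH:8]1[CH:6]=[N:1][NH:2][CH:5]1C`.

Reading the reactant `C/[CH:8]=[CH:6]\[N:1]=[NH+:2]/[CH-:5]C` as drawn: a chain that runs C8, C6, N1, N2, C5, with a methyl group on each carbon end. N2 carries a hydrogen and the formal positive charge, C5 the formal negative charge. C5 and C8 are the two ends of that chain, so joining them closes a ring. The product `CC1C=NNC1C` is a five-membered ring with two adjacent nitrogens, no formal charges left, and the two methyl groups on neighbouring ring carbons.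

Questions I want answered by walking the path. How high is the top? Where along the bond changes does the top lie? How long is the gap between the two chain ends there, and how much bond is already in it? Does the path go through in one go, or does it have separate stages? And where does the energy stand once the ring is almost shut?

Conventions, stated once so I do not trip over them later: unless something else is named, an energy here is an electronic energy at B3LYP-D3(BJ)/def2-SVP in the gas phase, and a barrier is counted from the minimum at the reactant end of the path. Also, by bond order is meant the Wiberg bond order in the IAO basis.

On the shape of the whole thing, the path has a single stage. That leaves one saddle point to locate, and the transition state comes at 31% of the stretch of the path in which the bonds change. In terms of the bonds, judged by how far the bond changes have come, the transition state is early. The thing to look at in the molecule at that place is the distance between the two chain ends: at 31% of the stretch of the path in which the bonds change the electronic energy at B3LYP-D3(BJ)/def2-SVP in the gas phase is 30.3 kcal/mol above the minimum at the reactant end of the path, with C5-C8 at 2.81 Å (bond order 0.33).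

Now the height itself. For the ring closure the calculation finds a barrier of 30.3 kcal/mol in electronic energy above the minimum at the reactant end of the path at B3LYP-D3(BJ)/def2-SVP in the gas phase. A single-point energy on the same geometries yields a barrier of 32.5 kcal/mol in electronic energy above the minimum at the reactant end of the path at ωB97M-V/def2-TZVP//B3LYP-D3(BJ)/def2-SVP in the gas phase.

Past the top, the next thing to watch is when the new bond reaches the midpoint of its change, and what the energy is doing there. For the midpoint, C5-C8 reaches half of its change at 50% of the stretch of the path in which the bonds change. A point right beside that mark shows the molecule there: at 49% of the stretch of the path in which the bonds change the electronic energy at B3LYP-D3(BJ)/def2-SVP in the gas phase is 26.8 kcal/mol above the minimum at the reactant end of the path, with C5-C8 at 2.55 Å (bond order 0.53).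

What remains is the end of the stretch. The ring atoms are the same five as in the drawn product, and what I want to see is how close the new bond's length and bond order have come to an ordinary single bond between two carbons, and where the energy stands relative to the open chain. Close to the product end, at 96% of that stretch the energy is -21.5 kcal/mol, with C5-C8 at 1.80 Å (bond order 0.92).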